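Which bonds have to be made and which have to be broken, between which labelled atoms, in `[H]/N=[CH:1]\[C:7](N)=[C:9](\C)[CH:4]=O>>C[C:9]#[C:7]N.[H]/N=[CH:1]\[CH:4]=O`? What is called its class here: steps of two public data sets, computed anew, whose bonds form, break and change in order between the same elements and in the same pattern as this one's. Look at the left side of the arrow and you find one molecule, built on an open chain of four carbons: C1 is joined to C7, C7 to C9, and C9 to C4. What does each of these carbons bear? C1 is the carbon of an imine: it carries one hydrogen and a double bond to a nitrogen, and that nitrogen carries a hydrogen of its own. C7 carries an amino group and C9 carries a methyl group, and these two carbons share a double bond. C4 is the carbon of a formyl group: it carries one hydrogen and a double bond to oxygen. So the imine and the formyl group stand at the two ends of the chain.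

Now the changes. C4-C1 forms, and this new bond joins the two ends of the chain. C7-C1 breaks. C9-C4 breaks. At the saddle point, the reacting atoms C1, C7, C9 and C4 form a ring of four atoms. How many molecules stand on the right side? Two. One is `[H]/N=C\C=O`, where the new bond links the imine carbon directly to the formyl carbon. The other is `C[C:9]#[C:7]N`, where C7 and C9 are joined by a triple bond, with the amino group on C7 and the methyl group on C9.

Counted from the minimum at the reactant end of the path: electronic energies, gas phase, geometries from B3LYP-D3(BJ)/def2-SVP throughout. This step's barrier is 91.8 kcal/mol at M06-2X/def2-TZVP and 92.0 kcal/mol at ωB97M-V/def2-TZVP: it moves by +0.2 kcal/mol. Over 64 steps of the class, computed alike, that change has a median of -0.1 kcal/mol; its middle eight tenths run from -2.3 kcal/mol to +1.7 kcal/mol: this step lies inside that span. Between M06-2X/def2-TZVP and ωB97M-V/def2-TZVP the class's median move is small, -0.1 kcal/mol: on a next step of this class computed alike it is the allowance that counts: 2.2 kcal/mol around the barrier at M06-2X/def2-TZVP with the median added, as in eight of ten or more of these steps. For this step the sum is 91.7 kcal/mol and the barrier at ωB97M-V/def2-TZVP 92.0 kcal/mol: 0.3 kcal/mol apart, within the allowance; with nothing added the two barriers lie 0.2 kcal/mol apart; this step is one of the 64 steps counted.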